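Which bonds change, and between which labelled atoms, when two ketene molecules combine in `O=[C:9]=[CH:5]C(F)(F)F.O=[C:1]=[CH:4]C(F)(F)F>>O=[C:9]1[C@@H:5](C(F)(F)F)[C:1](=O)[C@@H:4]1C(F)(F)F`? Both reactants are the same molecule: the CH carbon, C5 in one and C4 in the other, bears a trifluoromethyl group and a hydrogen, and its neighbour, C9 and C1 respectively, is the central ketene carbon, with a double bond to oxygen. The step drawn here, read from left to right, is a [2+2] cycloaddition of two ketenes to a cyclobutane-1,3-dione. Two bonds form, each joining the CH carbon of one molecule to the central carbon of the other: C5-C1 forms, and C9-C4 forms. Within each molecule, the carbon-carbon double bond of the ketene is given up: C5-C9 drops to a single bond, and C4-C1 drops to a single bond. The product is a four-membered ring of carbon atoms, running C9, C5, C1, C4, in which the two carbonyl carbons C9 and C1 stand opposite each other. C5 and C4, the other opposite pair, are drawn as stereocentres in the product.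

Nothing was optimised in a solvent model: the gas-phase geometries are kept, and the energy in such a model is computed on them as they are; all barriers rest on electronic energies from B3LYP-D3(BJ)/def2-SVP; barriers are heights above the separated molecules. For this step the calculation gives a barrier of 19.6 kcal/mol in the gas phase and of 13.8 kcal/mol in a conductor-like polarizable continuum model of acetonitrile; the shift with the change of medium is -5.8 kcal/mol. Among the steps counted for the class, 45 in all, the same change of medium shifts the barrier by -4.7 kcal/mol in the median, and by -6.5 kcal/mol to -3.3 kcal/mol in eight of ten; this step, itself counted, lies within that span. Turning to a further step of this class, take 4.7 kcal/mol off its barrier in the gas phase to estimate the one in the conductor-like model of acetonitrile, the margin being 1.8 kcal/mol, the farthest that the span runs from its median; such a margin leaves the continuum model's own error aside. With this step's own numbers the rule reads 19.6 kcal/mol less 4.7 kcal/mol, or 14.9 kcal/mol; the calculation in the conductor-like model of acetonitrile gives 13.8 kcal/mol; the two lie 1.1 kcal/mol apart, inside the margin; without the 4.7 kcal/mol of the rule the gap is 5.8 kcal/mol.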